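Start with the drawing: `C[Si](C)(C)/[CH:4]=[CH:5]/[CH:6]=[CH2:7].N#C[C:3]#[CH:9]>>C[Si](C)(C)[C@H:4]1[CH:5]=[CH:6][CH2:7][C:3](C#N)=[CH:9]1`. On the diene, C4 carries the trimethylsilyl group, and C7 is a bare methylene end. On the alkyne, C3 carries the cyano group, and C9 carries only a hydrogen. Now make one change: the other diene is `C=C/C=C/C1CC1`, and its partner is the same alkyne, `C#CC#N`.

Where does the change sit? Right on C4, an atom that gains a bond. C7-C3 forms at one end of the diene, C4-C9 forms at the other, and the reacting atoms make a ring of six atoms. Inside the old diene, C6-C5 rises to a double bond, while C7-C6 and C5-C4 drop to single bonds; in the old alkyne, C3-C9 drops from a triple to a double bond.

From the structures alone, what would you expect of the two barriers? The forecaster pictured the alkyne as electron-poor and reasoned that the barrier should depend on how electron-rich the diene is. It expected partial positive character to spread over C4 to C6 at the transition state. A cyclopropyl group on C4 should stabilise that character through its bent ring bonds. It should also narrow the frontier orbital gap to the alkyne. A trimethylsilyl group on the same carbon was thought to be a poorer stabiliser. The forecaster also expected that group to hinder the bond forming at C4. The forecaster concluded that the cyclopropyl diene should have the lower barrier and guessed a figure for the gap.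

For the calculation, the setting, unless another is named: electronic energy, ωB97M-V/def2-TZVP//B3LYP-D3(BJ)/def2-SVP, the gas phase, with a barrier measured from the separated molecules. The blind forecast that the cyclopropyl member would have the lower barrier holds: the barrier in electronic energy above the separated molecules at ωB97M-V/def2-TZVP//B3LYP-D3(BJ)/def2-SVP in the gas phase for the cyclopropyl member, 18.4 kcal/mol, is lower than that for the trimethylsilyl member, 19.7 kcal/mol. On the size of the difference, the blind forecast of 2.5 kcal/mol for the gap by which the cyclopropyl member would lie below the other, both barriers taken in electronic energy above the separated molecules at ωB97M-V/def2-TZVP//B3LYP-D3(BJ)/def2-SVP in the gas phase, came out 1.2 kcal/mol too large, which counts as a hit. Going from one member to the other, the barrier in electronic energy above the separated molecules at ωB97M-V/def2-TZVP//B3LYP-D3(BJ)/def2-SVP in the gas phase of the cyclopropyl member lies 1.3 kcal/mol below that of the trimethylsilyl member.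

Now look inside each transition state. The bond orders are of Wiberg's kind, in the IAO basis, at B3LYP-D3(BJ)/def2-SVP. The change itself tells you where to begin: C4-C9 forms at the carbon that carries the group. Its partner C7-C3 forms at the methylene end. How far has each bond come at the saddle point, and how evenly do the two go? Held side by side, the two members are about the same in the mean share of their change in bond order that the two forming bonds have made, the share of its change in bond order that C7-C3 has made, the share of its change in bond order that C4-C9 has made and the synchronicity, all at the transition state.

And where on the path does each saddle point sit? The transition state is early in both members.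

Now follow the step to its end. Each diene has become a six-membered ring, with the cyano group on C3 and the varied group on C4. The reaction energy in electronic energy between the separate, relaxed molecules of the two sides at ωB97M-V/def2-TZVP//B3LYP-D3(BJ)/def2-SVP in the gas phase for the trimethylsilyl member, -69.4 kcal/mol, is lower than that for the cyclopropyl member, -66.2 kcal/mol.

One question remains: what do the two barriers look like at the level of the optimised geometries? The barrier in electronic energy above the separated molecules at B3LYP-D3(BJ)/def2-SVP in the gas phase for the trimethylsilyl member, 13.6 kcal/mol, and that for the cyclopropyl member, 13.3 kcal/mol, are about the same.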